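`C[C@H](c1ccccc1Cl)[CH:6]=[O+:7][BH-:8](C)C`

A: H8-C6 has to be made and B8-H8 has to be broken, as drawn in `C[C@H](c1ccccc1Cl)[CH:6]=[O+:7][BH-:8](C)C>>C[C@H](c1ccccc1Cl)[CH2:6][O:7][B:8](C)C`.

B: As drawn, from left to right, this step is a hydride shift from boron to carbon in the Lewis adduct of a borane and a carbonyl compound.

A: Let me read the left side atom by atom. B8 carries two methyl groups, H8 and O7, and it has a formal minus charge. O7 has a formal plus charge and a double bond to C6. The two formal charges cancel, so the species is neutral overall. C6 carries one hydrogen of its own and is joined to a stereocentre, which bears a methyl group and a chlorophenyl ring. That ring has six carbon atoms, and its chlorine stands on the ring carbon next to the one attached to the stereocentre.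

B: On the right side, B8 has three neighbours, the two methyl carbons and O7, and no formal charge remains. C6 holds the former H8 beside its own hydrogen, and C6-O7 drops to a single bond. B8-O7 is drawn as a single bond on the left and on the right.

A: B8 and C6 are both bonded to O7, so H8 passes between two neighbours of one atom. Both methyl groups stay on B8 as drawn, and the stereocentre is drawn alike on both sides.

B: Then let us walk along the path, with our conventions stated.

A: For all that comes, barriers are counted from the minimum at the reactant end of the path; unless something else is named they are given in electronic energy, in the gas phase, at B3LYP-D3(BJ)/def2-SVP. For the bonds, the charges are IAO charges and the bond orders are of Wiberg's kind, in the IAO basis.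

B: Take H8 and its two partners, C6 and B8. Where do H8-C6 and B8-H8 stand near the start of the stretch?

A: 1% into the stretch of the path in which the bonds change, the electronic energy at B3LYP-D3(BJ)/def2-SVP in the gas phase stands at 7.9 kcal/mol above the minimum at the reactant end of the path; H8-C6 is 2.13 Å long (bond order 0.04), B8-H8 is 1.23 Å long (0.89).

B: Where does the transition state lie?

A: The transition state lies at 23% of the stretch of the path in which the bonds change. Judged by how far the bond changes have come, the transition state is early. Along the path the bonds change in one stage.

B: How high is it?

A: The climb comes out as a 9.1 kcal/mol barrier in electronic energy above the minimum at the reactant end of the path at B3LYP-D3(BJ)/def2-SVP in the gas phase. Beside it stands an 8.3 kcal/mol barrier in electronic energy above the minimum at the reactant end of the path at ωB97M-V/def2-TZVP//B3LYP-D3(BJ)/def2-SVP in the gas phase.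

B: Past the transition state, what do H8-C6 and B8-H8 look like?

A: 52% into the stretch of the path in which the bonds change, the electronic energy at B3LYP-D3(BJ)/def2-SVP in the gas phase stands at 1.2 kcal/mol below the minimum at the reactant end of the path; H8-C6 is 1.37 Å long (bond order 0.48), B8-H8 is 1.41 Å long (0.39). The point at 52% of that stretch is not the path's end: its energy stands 49.8 kcal/mol above the minimum at the product end of the path. The calculation gives a reaction energy of -51.0 kcal/mol in electronic energy between the minima at the two ends of the path at B3LYP-D3(BJ)/def2-SVP in the gas phase.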